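`C[C@@H](N)CC/[C:5](C)=[O+:7]\[O-:2]`

At the reactant end of the path stands a carbonyl oxide, a chain of three atoms: C5, O7 and O2. As drawn, C5 is doubly bonded to O7, which carries a formal positive charge, and O7 is singly bonded to O2, which carries a formal negative charge. The reaction to follow is `C[C@@H](N)CC/[C:5](C)=[O+:7]\[O-:2]>>CC(N)CC[C:5]1(C)[O:2][O:7]1`. C5 carries two substituents, a methyl group and a saturated chain of three carbons, and the third carbon of that chain holds a methyl group and an amino group. On the right of the arrow the connectivity is different. The product is a dioxirane, drawn with a three-membered ring of one carbon and two oxygens, and it carries no formal charges. Reading the two drawings against each other gives the bonds that change. C5-O2 forms. C5-O7 drops to a single bond. The two oxygens are bonded to each other on both sides of the arrow, and the methyl group, the chain and the amino group stay where they are. The whole change therefore falls on three atoms, C5, O2 and O7. Three questions stand open: where the transition state lies, how high the barrier is, and in how many stages the path runs. Energies and bond changes along this path need a common footing. Barriers are counted from the minimum at the reactant end of the path; unless something else is named they are given in electronic energy, in the gas phase, at B3LYP-D3(BJ)/def2-SVP. For the changing bonds, bond orders are Wiberg bond orders in the IAO basis and charges are IAO charges. Where on the path does the transition state lie? The transition state lies at 7% of the stretch of the path in which the bonds change. Judged by how far the bond changes have come, the transition state is early. How high is the barrier of this ring closure? The calculation gives a barrier in electronic energy above the minimum at the reactant end of the path at B3LYP-D3(BJ)/def2-SVP in the gas phase that comes to 22.9 kcal/mol. Beside it stands a barrier in electronic energy above the minimum at the reactant end of the path at ωB97M-V/def2-TZVP//B3LYP-D3(BJ)/def2-SVP in the gas phase that comes to 20.1 kcal/mol. In how many stages does the path run? The path runs in one stage. The bond to look at on the way is C5-O2, the side of the ring that is absent from the drawn reactant. 7% into the stretch of the path in which the bonds change, the electronic energy at B3LYP-D3(BJ)/def2-SVP in the gas phase stands at 22.9 kcal/mol above the minimum at the reactant end of the path; C5-O2 is 2.01 Å long (bond order 0.36). At what point of the stretch is C5-O2 half changed? C5-O2 is half changed at 41% of the stretch of the path in which the bonds change. Then C5-O2 comes up again: 79% into the stretch of the path in which the bonds change, the electronic energy at B3LYP-D3(BJ)/def2-SVP in the gas phase stands at 1.5 kcal/mol above the minimum at the reactant end of the path; C5-O2 is 1.59 Å long (bond order 0.81). The point at 79% of that stretch is not the path's end: its energy stands 19.4 kcal/mol above the minimum at the product end of the path. The step has a reaction energy in electronic energy between the minima at the two ends of the path at B3LYP-D3(BJ)/def2-SVP in the gas phase that comes to -17.9 kcal/mol.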